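`C[C:8](C)([C:4]#N)[C:3](N)=[O:9]`

Four atoms make up the ring in which the bonds change at the saddle point: C3, C4, C8 and O9. In the reactant `C[C:8](C)([C:4]#N)[C:3](N)=[O:9]` the quaternary carbon C8 carries two methyl groups, the cyano carbon C4 and the amide carbon C3, and C3 is doubly bonded to O9.

What has to happen to reach `C[C:8]1(C)[O:9][C@@:3]1(N)[C:4]#N`? The cyano group leaves C8 and arrives at its neighbour C3. C8-C4 breaks and C3-C4 forms. The oxygen takes the place that the cyano group gave up. C8-O9 forms, and C3-O9 drops to a single bond. The product holds a three-membered ring of two carbons and one oxygen, with the amino group and the cyano group on one and the same ring carbon.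

How high is the saddle point of such an exchange, and where does the product lie against the reactant? A word on the convention comes ahead of any energy: barriers are counted from the minimum at the reactant end of the path; unless something else is named they are given in electronic energy, in the gas phase, at B3LYP-D3(BJ)/def2-SVP. That is also the level at which the saddle point and the minima on both sides were optimised. There the calculation finds a barrier of 96.2 kcal/mol in electronic energy above the minimum at the reactant end of the path at B3LYP-D3(BJ)/def2-SVP in the gas phase. For the step as a whole it finds a 41.3 kcal/mol reaction energy in electronic energy between the minima at the two ends of the path at B3LYP-D3(BJ)/def2-SVP in the gas phase.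

What do other levels make of these same structures? Each of them is a single point on the optimised geometries. One of the two yields a barrier of 99.8 kcal/mol in electronic energy above the minimum at the reactant end of the path at M06-2X/def2-TZVP//B3LYP-D3(BJ)/def2-SVP in the gas phase. As for the shift, going from B3LYP-D3(BJ)/def2-SVP to M06-2X/def2-TZVP//B3LYP-D3(BJ)/def2-SVP, in electronic energy in the gas phase, raises the barrier, counted from the minimum at the reactant end of the path, by 3.6 kcal/mol. The product end comes with a 37.5 kcal/mol reaction energy in electronic energy between the minima at the two ends of the path at M06-2X/def2-TZVP//B3LYP-D3(BJ)/def2-SVP in the gas phase.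

And the remaining level? Its single points lead to a barrier of 97.0 kcal/mol in electronic energy above the minimum at the reactant end of the path at ωB97M-V/def2-TZVP//B3LYP-D3(BJ)/def2-SVP in the gas phase. Between the two ends it has a 39.0 kcal/mol reaction energy in electronic energy between the minima at the two ends of the path at ωB97M-V/def2-TZVP//B3LYP-D3(BJ)/def2-SVP in the gas phase. Against the geometry's own level, going from B3LYP-D3(BJ)/def2-SVP to ωB97M-V/def2-TZVP//B3LYP-D3(BJ)/def2-SVP, in electronic energy in the gas phase, moves the barrier, counted from the minimum at the reactant end of the path, by 0.7 kcal/mol, which counts as about the same.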